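Which bonds have to be made and broken in `O=[S@:2]1[CH2:8][C:6](c2ncco2)=[CH:7][CH2:3][O:1]1>>O=[S:2]=[O:1].c1coc([C:6](=[CH2:8])[CH:7]=[CH2:3])n1`? You break C8-S2 and C3-O1, and no two atoms that stand apart on the left become bonded on the right. The step drawn here, read from left to right, is a retro-hetero-Diels-Alder loss of sulfur dioxide from a sultine to a diene. What do you see on the left? You see a six-membered ring of S2, C8, C6, C7, C3 and O1, with a double bond between C6 and C7. S2 carries a further oxygen, drawn with a double bond, and S2 is a stereocentre as drawn. C8 and C3 are methylene groups, and C7 carries one hydrogen. C6 carries an oxazole ring, joined through the ring carbon that lies between its oxygen and its nitrogen. And on the right? You have two molecules, sulfur dioxide `O=[S:2]=[O:1]` and the diene `[CH2:3]=[CH:7][C:6](=[CH2:8])c1ncco1`. Sulfur dioxide is built from S2, O1 and that further oxygen, and O1-S2 rises to a double bond. In the diene, C8-C6 rises to a double bond, C7-C3 rises to a double bond, and C6-C7 drops to a single bond. C8 and C3 are the two methylene ends of the diene. The energies are electronic, in the gas phase; both levels are run on one set of geometries, from B3LYP-D3(BJ)/def2-SVP; reaction energies are differences between the separate, relaxed molecules of the two sides. From M06-2X/def2-TZVP to ωB97M-V/def2-TZVP this step's reaction energy goes from 14.8 kcal/mol to 12.3 kcal/mol: a shift of -2.5 kcal/mol. Over 326 counted steps of this class, shifts run from -2.5 kcal/mol to -1.1 kcal/mol in eight cases of ten, with a median of -2.0 kcal/mol; among those counted, this step lies at the lower end of that span. With a further step of this class in hand, the reaction energy at ωB97M-V/def2-TZVP is estimated as the one at M06-2X/def2-TZVP less 2.0 kcal/mol; 0.9 kcal/mol is the margin, as far as that span reaches from the median; what the margin covers is the shift's spread among the counted steps, not the error of either level. This step by the rule: 14.8 kcal/mol less 2.0 kcal/mol comes to 12.8 kcal/mol; the value computed at ωB97M-V/def2-TZVP is 12.3 kcal/mol, 0.5 kcal/mol away, inside the margin.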